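When a three-atom dipole meets an aldehyde, which end of the dipole takes the aldehyde carbon? Take the partners one at a time. In the dipole `[CH:8]#[N+:5][S-:2]` you have a chain of three atoms, C8, N5 and S2, with a formal plus on N5 and a formal minus on S2. C8 and S2 are its two ends. In the aldehyde `c1coc([CH:7]=[O:3])n1`, C7 carries O3 and is bonded to a five-membered ring that holds a nitrogen and an oxygen.

Now the fork. One way round, C7 bonds to C8 and O3 bonds to S2: `[CH:8]#[N+:5][S-:2].c1coc([CH:7]=[O:3])n1>>c1coc([C@H:7]2[CH:8]=[N:5][S:2][O:3]2)n1`. Here C8-C7 and S2-O3 form. The carbon to dipole carbon path: this way round is one of two ways in which these two partners could add; calculation alone does not settle which way such partners take in an experiment. Swap the ends of the dipole and you get the carbon to dipole sulfur path: `[CH:8]#[N+:5][S-:2].c1coc([CH:7]=[O:3])n1>>c1coc([C@@H:7]2[S:2][N:5]=[CH:8][O:3]2)n1`. Here C8-O3 and S2-C7 form. What do the two routes share? On both, C7-O3 drops to a single bond. C8-N5 is drawn triple in the dipole and double in both products. Each product as drawn holds a new five-membered ring.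

So what is open? What do the new bonds look like at each transition state? Which route comes to the smaller barrier? What tells the two transition states apart?

Follow the one route up to its saddle point. What lengths do its two new bonds have? The optimised structure has 1.95 Å for C8-C7 and 2.45 Å for S2-O3 at the transition state of the carbon to dipole carbon path. Now take the other route, with its different pair of bonds. There the calculation finds 1.93 Å for C8-O3 and 2.68 Å for S2-C7 at the transition state of the carbon to dipole sulfur path.

Both routes start from the same two molecules. How high does each one reach above them? Read every energy as electronic energy at ωB97M-V/def2-TZVP on geometries from B3LYP-D3(BJ)/def2-SVP in the gas phase unless the sentence names something else, and every barrier as measured from the separated molecules. In the calculation, from the carbon to dipole carbon path to the carbon to dipole sulfur path the barrier in electronic energy above the separated molecules at ωB97M-V/def2-TZVP//B3LYP-D3(BJ)/def2-SVP in the gas phase goes down by 10.1 kcal/mol, from 14.6 kcal/mol to 4.5 kcal/mol. On these barriers, the carbon to dipole sulfur path is favoured over the carbon to dipole carbon path, of the paths computed. A second pair of barriers stands beside these: the barrier in electronic energy above the separated molecules at B3LYP-D3(BJ)/def2-SVP in the gas phase on the carbon to dipole carbon path, 11.4 kcal/mol, is higher than that on the carbon to dipole sulfur path, 1.4 kcal/mol. What about the products? The reaction energy in electronic energy between the separate, relaxed molecules of the two sides at ωB97M-V/def2-TZVP//B3LYP-D3(BJ)/def2-SVP in the gas phase on the carbon to dipole sulfur path, -41.9 kcal/mol, is lower than that on the carbon to dipole carbon path, -27.5 kcal/mol.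

Back to the two saddle points, then. Before you ask how far the bonds have come, note that by bond order is meant the Wiberg bond order in the IAO basis, by charge the IAO charge, at B3LYP-D3(BJ)/def2-SVP. The transition state is early in both paths. What of the two new bonds on the route through sulfur? S2-C7 and C8-O3 are about equally far along at the transition state of the carbon to dipole sulfur path.

Next come the charges, atom by atom. Start with the aldehyde atoms. You read 0.13 e on C7 at the transition state of the carbon to dipole carbon path and -0.44 e on O3, and then 0.16 e on C7 at the transition state of the carbon to dipole sulfur path and -0.39 e on O3. Turn to sulfur, the end of the dipole with the formal minus. The charge on S2 at the transition state of the carbon to dipole carbon path, 0.26 e, is more positive than that at the transition state of the carbon to dipole sulfur path, 0.00 e. Now take the other end of the dipole. The charge on C8 at the transition state of the carbon to dipole sulfur path, 0.08 e, is more positive than that at the transition state of the carbon to dipole carbon path, -0.04 e. Does the charge on C8 go along with the barrier in this pair? In this pair the lower barrier in electronic energy above the separated molecules at ωB97M-V/def2-TZVP//B3LYP-D3(BJ)/def2-SVP in the gas phase goes with the more positive charge on C8 at the transition state.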